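Take the reacting atoms in `CS(=O)(=O)[C:3]([CH:1]=[CH2:8])=[CH2:6].O=C1NC(=O)[CH:2]=[CH:9]1>>CS(=O)(=O)[C:3]1=[CH:1][CH2:8][C@H:9]2C(=O)NC(=O)[C@H:2]2[CH2:6]1` one at a time. A methylsulfonyl group sits on C3, an inner carbon of the open-chain molecule, joined to C1 and C6. C6 and C8 are bare methylene ends. In the other molecule, C2 and C9 each carry a carbonyl group of a five-membered ring that is closed by nitrogen.

Which bonds change? C8-C9 forms and C6-C2 forms, and a new six-membered ring closes. C1-C3 rises to a double bond, while C8-C1, C3-C6 and C9-C2 each drop to a single bond.

The step drawn here, read from left to right, is a Diels-Alder reaction.

What should the structures lead one to expect? The forecaster reasoned that two sigma bonds gained for two pi bonds should make the step strongly downhill. It expected the sulfonyl group to remain on a vinyl carbon and keep its conjugation in the product. The forecaster reasoned that the sulfonyl group should draw electron density from the diene. It also reasoned that the two carbonyl groups should do the same to the other partner. Two such partners were thought to leave the frontier orbital gap wide, and the forecaster expected a barrier somewhat above that of an unsubstituted diene.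

So how high is the barrier? What follows is electronic energy at ωB97M-V/def2-TZVP on geometries from B3LYP-D3(BJ)/def2-SVP in the gas phase, with each barrier counted from the separated molecules, wherever nothing else is named. The transition state computed for this step is the exo one; the endo one lies lower in energy. The calculation finds a 12.6 kcal/mol barrier in electronic energy above the separated molecules at ωB97M-V/def2-TZVP//B3LYP-D3(BJ)/def2-SVP in the gas phase. The blind forecast of 19.0 kcal/mol for the barrier in electronic energy above the separated molecules at ωB97M-V/def2-TZVP//B3LYP-D3(BJ)/def2-SVP in the gas phase lies 6.4 kcal/mol over the calculated value.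

What happens to that number as the kind of energy changes? Zero-point energy brings a 14.0 kcal/mol barrier in electronic energy with zero-point energy above the separated molecules at ωB97M-V/def2-TZVP//B3LYP-D3(BJ)/def2-SVP in the gas phase. The enthalpy of activation is the heat content of the transition state minus that of the starting molecules, at constant pressure. Its value here is a 13.5 kcal/mol barrier in enthalpy above the separated molecules at ωB97M-V/def2-TZVP//B3LYP-D3(BJ)/def2-SVP in the gas phase. Free energy then gives a 26.4 kcal/mol barrier in free energy (harmonic, 1 atm) above the separated molecules at ωB97M-V/def2-TZVP//B3LYP-D3(BJ)/def2-SVP in the gas phase. Treating the low modes after Grimme gives a 27.5 kcal/mol barrier in free energy (low modes after Grimme, 1 atm) above the separated molecules at ωB97M-V/def2-TZVP//B3LYP-D3(BJ)/def2-SVP in the gas phase. A change of standard state gives a 25.6 kcal/mol barrier in free energy (low modes after Grimme, 1 M) above the separated molecules at ωB97M-V/def2-TZVP//B3LYP-D3(BJ)/def2-SVP in the gas phase.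

Does the starting point of the count matter as well? In electronic energy the path shows a 19.6 kcal/mol barrier in electronic energy above the complex of the two partners at ωB97M-V/def2-TZVP//B3LYP-D3(BJ)/def2-SVP in the gas phase. With the low modes and standard state of the last value, the same zero carries a 22.0 kcal/mol barrier in free energy (low modes after Grimme, 1 M) above the complex of the two partners at ωB97M-V/def2-TZVP//B3LYP-D3(BJ)/def2-SVP in the gas phase.

Where does the step lead? The step has a reaction energy that comes to -44.7 kcal/mol in electronic energy between the minima at the two ends of the path at ωB97M-V/def2-TZVP//B3LYP-D3(BJ)/def2-SVP in the gas phase. The path also has a reaction energy that comes to -40.3 kcal/mol in electronic energy between the minima at the two ends of the path at B3LYP-D3(BJ)/def2-SVP in the gas phase. The two sides show a reaction energy that comes to -54.8 kcal/mol in electronic energy between the separate, relaxed molecules of the two sides at ωB97M-V/def2-TZVP//B3LYP-D3(BJ)/def2-SVP in the gas phase. The blind forecast of -38.0 kcal/mol for the reaction energy in electronic energy between the separate, relaxed molecules of the two sides at ωB97M-V/def2-TZVP//B3LYP-D3(BJ)/def2-SVP in the gas phase lies 16.8 kcal/mol over the calculated value.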